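In the reaction as drawn, `COB(OC)[C@@H:7]1[O:1][O:9][O:6][C@H:3]1C>>C/[CH:3]=[O+:6]\[O-:9].COB(OC)[CH:7]=[O:1]`, the ring carbon C7 bears one hydrogen and a boron atom carrying two methoxy groups, and its ring neighbour C3 bears one hydrogen and a methyl group.

As drawn, from left to right, this step is a cycloreversion of a primary ozonide to a carbonyl oxide and a carbonyl compound.

The reactant is a neutral five-membered ring built from two carbons and an unbroken chain of three oxygens. Within it, C7 is joined to O1, O1 to O9, O9 to O6, O6 to C3, and C3 back to C7. The boron atom stands outside the ring.

Two ring bonds break, C3-C7 and O9-O1, leaving two separate molecules. On the product side, C3-O6 rises to a double bond, and O1-C7 rises to a double bond.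

The carbonyl oxide is a chain of three heavy atoms, C3, O6 and O9, with the methyl group and a hydrogen on C3, a formal positive charge on O6 and a formal negative charge on the terminal O9. The carbonyl compound has its carbonyl carbon C7 bonded directly to boron and to a hydrogen, with O1 as its carbonyl oxygen, and it carries no formal charges.

By reaction energy is meant the difference between the separate, relaxed molecules of the two sides; the two levels differ in how the energy is computed, not in the structures: the geometries are those of B3LYP-D3(BJ)/def2-SVP; all energies are electronic energies in the gas phase. This step's reaction energy reads 4.3 kcal/mol at B3LYP-D3(BJ)/def2-SVP and 7.4 kcal/mol at ωB97M-V/def2-TZVP; that is a shift of +3.1 kcal/mol. In this class, with 31 steps counted, the shift has its median at +3.5 kcal/mol; +2.5 kcal/mol to +4.1 kcal/mol holds eight of ten; this step, one of those counted, lies inside that span. For a further step of this class, add 3.5 kcal/mol to the value at B3LYP-D3(BJ)/def2-SVP, and the result estimates that step's reaction energy at ωB97M-V/def2-TZVP, with a margin of 1.0 kcal/mol, as far as that span reaches from the median; that margin is on the change of level alone. Applied to this step, the rule turns 4.3 kcal/mol into 7.8 kcal/mol (plus 3.5 kcal/mol); the value computed at ωB97M-V/def2-TZVP is 7.4 kcal/mol, 0.4 kcal/mol away, inside the margin.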